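`CCC(=O)[N-:1][N+:4](C)=[CH2:3].FC(F)(F)[C:8]#[CH:7]`

On seeing the structures the forecaster thought of a dipole running from the anionic N1 through the cationic N4 to the methylene carbon C3. The reaction as drawn is `CCC(=O)[N-:1][N+:4](C)=[CH2:3].FC(F)(F)[C:8]#[CH:7]>>CCC(=O)[N:1]1[N:4](C)[CH2:3][CH:7]=[C:8]1C(F)(F)F`. As drawn, from left to right, this step is a 1,3-dipolar cycloaddition of an azomethine imine to an alkyne. Partner A is `[CH2:3]=[N+:4](C)[N-:1]C(=O)CC`, which bears N1, C3 and N4, and partner B is `[CH:7]#[C:8]C(F)(F)F`, which bears C7 and C8. In the drawing, N1 carries the propanoyl group, N4 carries a methyl group, C7 is the terminal carbon of the triple bond and C8 carries the trifluoromethyl group. Two bonds form, C3-C7 and N1-C8. C3-N4 drops to a single bond, and the triple bond C7-C8 is drawn double in the product. The product holds a five-membered ring.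

The forecaster reasoned that the propanoyl group would pull the lone pair of N1 into the carbonyl. That should weaken N1 as a nucleophilic end and leave C3 as the reactive end of the dipole. The forecaster argued that the trifluoromethyl group would make the remote carbon C7 the electrophilic site. Attack of C3 on C7 should then come to the fore, and N1-C8 should trail next to the trifluoromethyl group. The forecaster expected a clearly asynchronous transition state, with C3-C7 markedly shorter than N1-C8. For the barrier, the forecaster judged that acyl stabilisation of the dipole would raise the cost; it reasoned that a good match with the alkyne and a narrow donor-acceptor gap should offset this. The forecaster concluded that the transition state would be central because both bonds should still be long and some charge should already have moved.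

The calculation locates a saddle point with a single imaginary frequency of 307i cm-1, and the path runs in one stage. Its geometry comes first. The optimised structure has a C3-C7 distance of 2.24 Å at the transition state. The forecast of 2.15 Å for C3-C7 came out 0.09 Å too short, which counts as a hit. For the bond that joins the nitrogen terminus to the alkyne, the structure has an N1-C8 distance of 2.38 Å. The forecast of 2.45 Å for N1-C8 came out 0.07 Å too long, which counts as a hit. The distances these two bonds settle to are a C3-C7 distance of 1.51 Å at the product end of the path and an N1-C8 distance of 1.41 Å. The motion through the saddle point divides between them: C3-C7 makes up 82% of the stretching of the two forming bonds in the imaginary mode, and N1-C8 makes up 18% of the stretching of the two forming bonds in the imaginary mode.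

The question of height needs its convention stated. The setting, unless another is named: enthalpy, PBE0-D3(BJ)/def2-TZVP//B3LYP-D3(BJ)/def2-SVP, the gas phase, with a barrier measured from the complex of the two partners. The shapes the partners adopt at the saddle point carry a price: an electronic distortion energy of partner A of 10.6 kcal/mol at B3LYP-D3(BJ)/def2-SVP in the gas phase. The matching price on the other side is an electronic distortion energy of partner B of 9.6 kcal/mol at B3LYP-D3(BJ)/def2-SVP in the gas phase. Opposed to these costs stands an electronic interaction energy of -16.1 kcal/mol between the two distorted partners at the transition state at B3LYP-D3(BJ)/def2-SVP in the gas phase. Between the frontier orbitals of the partners, the gap from the HOMO of partner B to the LUMO of partner A at B3LYP-D3(BJ)/def2-SVP, 7.2 eV, is larger than the gap from the HOMO of partner A to the LUMO of partner B at B3LYP-D3(BJ)/def2-SVP, 5.7 eV. Measured against the separated molecules, the step shows a 4.0 kcal/mol barrier in electronic energy above the separated molecules at B3LYP-D3(BJ)/def2-SVP in the gas phase. The barrier this discussion has been heading for is a 6.0 kcal/mol barrier in enthalpy above the complex of the two partners at PBE0-D3(BJ)/def2-TZVP//B3LYP-D3(BJ)/def2-SVP in the gas phase. The blind forecast of 13.0 kcal/mol for the barrier in enthalpy above the complex of the two partners at PBE0-D3(BJ)/def2-TZVP//B3LYP-D3(BJ)/def2-SVP in the gas phase came out 7.0 kcal/mol too high. Over the whole step the calculation arrives at a reaction energy that comes to -63.5 kcal/mol in enthalpy between the minima at the two ends of the path at PBE0-D3(BJ)/def2-TZVP//B3LYP-D3(BJ)/def2-SVP in the gas phase.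

What remains is how far the bonding has travelled at the saddle point. By bond order is meant the Wiberg bond order in the IAO basis, by charge the IAO charge, at B3LYP-D3(BJ)/def2-SVP. The two forming bonds show a C3-C7 bond order of 0.29 at the transition state and an N1-C8 bond order of 0.22. On the multiple bonds of the partners, the structure shows a C3-N4 bond order of 1.46 and a C7-C8 bond order of 2.56. Charge has also crossed between the molecules: partner A has given up 0.10 e of charge at the transition state, and partner B has taken up 0.10 e of charge at the transition state. Expressed as progress, C3-C7 has covered 27% of the way to its product bond order at the transition state, and N1-C8 has covered 19% of the way to its product bond order. The two forming bonds have made 23% of their change in bond order on average, with a synchronicity of 0.83 at the transition state. The blind forecast that the transition state would be central does not hold: the transition state is early. For steps of this kind the more reliable ωB97M-V/def2-TZVP puts the reaction energy about 4 kcal/mol higher than PBE0-D3(BJ)/def2-TZVP does, which would make it about -60 kcal/mol in enthalpy for this step. For steps of this kind ωB97M-V/def2-TZVP puts the barrier above the complex of the two partners about 3 kcal/mol higher than PBE0-D3(BJ)/def2-TZVP does.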